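The bonds to be made and broken are read from the reaction as drawn: `[CH2:3]=[N+:7]=[N-:6].C=CCN1C(=O)[CH:2]=[CH:5]C1=O>>C=CCN1C(=O)[C@@H:2]2[CH2:3][N:7]=[N:6][C@@H:5]2C1=O`. As drawn, from left to right, this step is a 1,3-dipolar cycloaddition of a diazo compound to an alkene. On the left stand two molecules. One is diazomethane, a chain of C3, N7 and N6 in which C3 carries two hydrogens, N7 a formal positive charge and N6 a formal negative charge. The other is a maleimide, a five-membered ring of one nitrogen, two carbonyl carbons and the alkene carbons C2 and C5, with an allyl group on the ring nitrogen. On the right stands one bicyclic molecule. C3-C2 forms between the diazo carbon and one alkene carbon, and N6-C5 forms between the terminal nitrogen and the other alkene carbon. No bond is broken outright. C2-C5 drops to a single bond, and C3-N7 drops to a single bond. The new five-membered ring runs through C2, C3, N7, N6 and C5 and shares C2 and C5 with the imide ring. Its two nitrogens are joined by a double bond and carry no formal charge. C3 is now a ring methylene. C2 and C5 each keep one hydrogen and one carbonyl neighbour, and each is drawn as a stereocentre. The energies are electronic, in the gas phase; a reaction energy is the difference between the separate, relaxed molecules of the two sides; one set of geometries, optimised at B3LYP-D3(BJ)/def2-SVP, serves both levels. This step's reaction energy is -29.5 kcal/mol at B3LYP/def2-SVP and -34.9 kcal/mol at B3LYP-D3(BJ)/def2-SVP; the shift is -5.4 kcal/mol. For this class (719 counted steps), the shift has its median at -7.8 kcal/mol; -9.7 kcal/mol to -6.3 kcal/mol holds eight of ten; this step, one of those counted, lies over that span. For a further step in this class, the reaction energy at B3LYP-D3(BJ)/def2-SVP is estimated as the one at B3LYP/def2-SVP less 7.8 kcal/mol, give or take 1.9 kcal/mol, as far as that span reaches from the median; such a margin covers the move from one level to the other and says nothing of the error left at the second. Worked on this step, -29.5 kcal/mol less 7.8 kcal/mol makes -37.3 kcal/mol; the value computed at B3LYP-D3(BJ)/def2-SVP is -34.9 kcal/mol, a gap of 2.4 kcal/mol, outside the margin.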